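What happens to the barrier of this ylide addition when the 2-furyl group on the alkyne is replaced by a propyl chain?

Let us begin with the drawing, before any energy. The first reaction is `C/[N+:1]([CH2-:5])=[CH:3]/C.C[C:6]#[C:7]c1ccco1>>C[N:1]1[CH2:5][C:7](c2ccco2)=[C:6](C)[C@H:3]1C`. The ylide `C/[N+:1]([CH2-:5])=[CH:3]/C` carries a methyl group on N1, a methyl group and a hydrogen on C3, and two hydrogens on C5. In the alkyne `C[C:6]#[C:7]c1ccco1`, C6 bears a methyl group and C7 bears the 2-furyl ring. The second alkyne, `CCC[C:7]#[C:6]C`, also has a methyl group on C6, and its C7 bears a propyl chain. Both reactions use the same ylide. Two bonds form, C3-C6 and C5-C7. The product is a ring of five atoms, `C[C:6]1=[C:7](c2ccco2)[CH2:5][N:1](C)[C@@H:3]1C` in one case and `CCC[C:7]1=[C:6](C)[C@H:3](C)[N:1](C)[CH2:5]1` in the other. The changed group sits directly on C7, an alkyne carbon that gains a new bond.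

What should such a swap do? From the structures alone, the forecaster reasoned that a propyl chain would neither lower the alkyne's accepting orbital nor offer delocalization to the forming bonds. A 2-furyl ring conjugated with the triple bond should lower that orbital relative to an alkyl group. The forecaster argued that the ring would also spread developing negative character at C7 over itself. It concluded that the 2-furyl member would have the lower barrier, and it guessed a definite gap between the two members.

The level is ωB97M-V/def2-TZVP//B3LYP-D3(BJ)/def2-SVP in the gas phase, the energies are given in electronic energy and a barrier is counted from the separated molecules, unless something else is named. The blind forecast that the 2-furyl member would have the lower barrier holds: the barrier in electronic energy above the separated molecules at ωB97M-V/def2-TZVP//B3LYP-D3(BJ)/def2-SVP in the gas phase for the propyl member, 4.8 kcal/mol, is higher than that for the 2-furyl member, 1.7 kcal/mol. The width of the gap: the blind forecast of 4.0 kcal/mol for the gap by which the 2-furyl member would lie below the other, both barriers taken in electronic energy above the separated molecules at ωB97M-V/def2-TZVP//B3LYP-D3(BJ)/def2-SVP in the gas phase, came out 0.9 kcal/mol too large, which counts as a hit. The barrier in electronic energy above the separated molecules at ωB97M-V/def2-TZVP//B3LYP-D3(BJ)/def2-SVP in the gas phase of the propyl member lies 3.1 kcal/mol above that of the 2-furyl member.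

Now look at each transition state. Bond orders are Wiberg bond orders in the IAO basis, at B3LYP-D3(BJ)/def2-SVP. The swapped group stands on C7. The bond to ask about next is C5-C7, the one that ties C7 to the methylene end of the ylide. C5-C7 has covered 17% of the way to its product bond order at the transition state of the 2-furyl member, while C5-C7 has covered 22% of the way to its product bond order at the transition state of the propyl member. The other new bond, C3-C6, joins the two carbons that each carry a methyl group. Within each member, set it beside C5-C7: at the transition state of the 2-furyl member, C3-C6 and C5-C7 are about equally far along, and C5-C7 and C3-C6 are about equally far along at the transition state of the propyl member. The two members are about the same in the mean share of their change in bond order that the two forming bonds have made, the share of its change in bond order that C3-C6 has made and the synchronicity, all at the transition state. For the place of the saddle point on the path, the transition state is early in both members.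

Then comes the end of the step, the closed ring of each member: the reaction energy in electronic energy between the separate, relaxed molecules of the two sides at ωB97M-V/def2-TZVP//B3LYP-D3(BJ)/def2-SVP in the gas phase for the propyl member, -83.5 kcal/mol, is higher than that for the 2-furyl member, -86.3 kcal/mol. Finally, the method used for the geometries has barriers of its own: the barrier in electronic energy above the separated molecules at B3LYP-D3(BJ)/def2-SVP in the gas phase for the propyl member, 2.0 kcal/mol, is higher than that for the 2-furyl member, -1.3 kcal/mol.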